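In `c1(ccccc1)-c1cc(NCc2cccnc2)n2c(c(cn2)[CH:6]=[CH2:2])n1.[N:3](C)([CH2:4])C>>[CH2:2]([CH2:4][N:3](C)C)[CH:6]c1cnn2c(NCc3cnccc3)cc(-c3ccccc3)nc21`, the substrate carries its vinyl group on the five-membered ring of a fused ring system: C6 is the vinyl carbon bonded to that ring, and C2 is the methylene end. The phenyl group and the pyridylmethylamino group stand on the six-membered ring. In the dimethylaminomethyl radical, C4 is bonded to N3, which bears two methyl groups.

The step is an attack of a carbon radical at the methylene end of a vinyl arene.

The new bond is C2-C4, and C2-C6 falls to a single bond. In the product, C6 is the radical carbon, bonded to the five-membered ring, and a two-carbon chain joins it to N3.

How high is the barrier to this bond? And is that one number, or does the answer change with the kind of energy and with the zero of the count?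

Here barriers count from the isolated molecules, as gas-phase electronic energy, where nothing else is named.

Energies and structures are those of a neural network potential named OrbMol v2.

The calculation places the saddle point at a 2.0 kcal/mol barrier, in electronic energy, above the isolated molecules. The path started from a single initial conformer.

What does the same saddle point look like as a free energy? Treating low modes after Grimme places each vibration's entropy between that of a harmonic oscillator and that of a free rotor, with softer vibrations closer to the rotor, while zero-point energy and enthalpy stay harmonic. On this footing the figure is a 16.3 kcal/mol barrier, in free energy (Grimme's treatment of low modes, at 298 K and 1 atm), above the separated molecules. Put side by side, free energy in place of electronic energy raises the barrier measured from the isolated molecules by 14.3 kcal/mol.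

Now the zero of the count, for the two partners once they have come together. Here the saddle point stands at a 6.0 kcal/mol barrier, in electronic energy, above the two partners' complex. Compared directly, counting from the partners' complex instead of the separated molecules puts 4.0 kcal/mol on the electronic barrier. As a free energy, the same count gives an 8.5 kcal/mol barrier, in free energy, above the two partners' complex.

And where does the step go?

The step has a reaction energy of -20.9 kcal/mol, in electronic energy, from the first minimum to the last (from the complex, not from the separated molecules). The potential stands in for ωB97M-V in def2-TZVPD. To match DFT on like steps, the energy of the separated reactants was raised by four tenths of a kcal/mol.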